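The forecaster could see the structures, the bonds that change, the level, the medium and what was asked. It could see no number of the calculation.

What is drawn? The step runs `C[C:3](=[CH2:4])[C:7](F)=[CH2:8].C/[N:2]=[CH:6]/C1OCCO1>>C[C:3]1=[C:7](F)[CH2:8][C@H:6](C2OCCO2)[N:2](C)[CH2:4]1`. As drawn, from left to right, this step is a hetero-Diels-Alder reaction of a diene with a heterodienophile. Partner A is `[CH2:4]=[C:3](C)[C:7](=[CH2:8])F`, which bears C3, C4, C7 and C8, and partner B is `C/[N:2]=[CH:6]/C1OCCO1`, which bears N2 and C6.

What must change can be read off the drawing. C8-C6 and C4-N2 are the two bonds that form, and they close a six-membered ring of N2, C3, C4, C6, C7 and C8. C7-C3 rises to a double bond. C8-C7 drops to a single bond. C3-C4 drops to a single bond as well, and C6-N2 drops to a single bond in the same step. The fluorine stays on C7 and the methyl group stays on C3. On the other side, N2 keeps its methyl group and C6 keeps its dioxolane ring. The transition state on this path is endo, with a ring of six reacting atoms.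

What would the two new bonds look like at the transition state? The forecaster reasoned that the fluorine on C7 should push electron density onto C8. It expected the methyl group on C3 to donate more weakly toward C4. It also expected C6 to be the electrophilic end of partner B and N2 the nucleophilic end. The forecaster concluded that C8 should attack C6 as the natural pairing. It expected C4-N2 to be noticeably longer, since C4 should be the less nucleophilic end of partner A.

How high should the barrier be, to somebody with no numbers? The forecaster judged a neutral imine without an activating group to be a sluggish partner. It expected the fluorine to lessen the overall electron richness of partner A slightly. The forecaster reasoned that joining two molecules into one ordered ring should carry a large entropic penalty in the free energy. It expected the barrier to be built from these costs.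

Where on the path would the transition state stand? The forecaster pictured moderate asymmetry between the forming bonds. It expected the transition state to lie centrally between reactants and product.

Now to the calculation, and to the lengths of the forming bonds. The optimised structure has a C8-C6 distance of 2.12 Å at the transition state. The forecast of 2.10 Å for C8-C6 is 0.02 Å shorter than the calculated value and counts as a hit. For the bond to nitrogen, the same structure has a C4-N2 distance of 2.16 Å. The forecast of 2.35 Å for C4-N2 is 0.19 Å longer than the calculated value. The path ends with a C8-C6 distance of 1.54 Å at the product end of the path and a C4-N2 distance of 1.46 Å. The path has a single stage.

How high is the climb? The level is ωB97M-V/def2-TZVP//B3LYP-D3(BJ)/def2-SVP in the gas phase, the energies are given in free energy (harmonic, 1 atm) and a barrier is counted from the separated molecules, unless something else is named. The calculation gives a 41.2 kcal/mol barrier at ωB97M-V/def2-TZVP//B3LYP-D3(BJ)/def2-SVP in the gas phase, in free energy (harmonic, 1 atm), above the separated molecules. The blind forecast of 33.0 kcal/mol for the barrier in free energy (harmonic, 1 atm) above the separated molecules at ωB97M-V/def2-TZVP//B3LYP-D3(BJ)/def2-SVP in the gas phase lies 8.2 kcal/mol under the calculated value. The step as a whole comes with a -16.9 kcal/mol reaction energy at ωB97M-V/def2-TZVP//B3LYP-D3(BJ)/def2-SVP in the gas phase, in free energy (harmonic, 1 atm), between the separate, relaxed molecules of the two sides.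

What do the drawn bonds of the two partners look like at the saddle point? Bond orders are Wiberg bond orders in the IAO basis and charges are IAO charges, at B3LYP-D3(BJ)/def2-SVP. Within partner A stand a C7-C3 bond order of 1.32 at the transition state, a C8-C7 bond order of 1.40 and a C3-C4 bond order of 1.48. Partner B has a C6-N2 bond order of 1.48.

How much charge passes between the partners? Partner A has given up 0.09 e of charge at the transition state, and partner B has taken up 0.09 e of charge at the transition state. At the carbon end of the bond to nitrogen, the path has C4 with a charge of -0.30 e at the reactant end of the path and C4 with a charge of -0.20 e at the transition state. The same comparison for nitrogen sets N2 with a charge of -0.26 e at the reactant end of the path beside N2 with a charge of -0.31 e at the transition state.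

How far have the forming bonds come, then? The saddle point carries a C8-C6 bond order of 0.42 and a C4-N2 bond order of 0.36. C8-C6 has made 43% of its change in bond order, and C4-N2 has made 36% of its change in bond order. On average the two forming bonds stand at 39% of their change in bond order. The blind forecast that the transition state would be central does not hold: this is an early transition state.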